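What happens to the atoms in `CC(C)[C:2](=O)[C:1](C)(N)[CH3:8]>>C[C:1](N)=[CH2:8].CC(C)[CH:2]=O`, and how large is the barrier of this step?

The bonds change in a ring of four reacting atoms at the saddle point: C1, C2, H8 and C8. Sorted by what happens to the bonds, this step stands with steps that start from one molecule, from two public data sets, recomputed at one level, in which likewise a carbon-hydrogen bond forms, a carbon-carbon bond breaks, a carbon-hydrogen bond breaks and a carbon-carbon single bond becomes a double bond. Of a structure only the changing bonds, and which of them have an atom in common, decide on membership; 10 non-hydrogen atoms is the largest member's size.

The reactant `CC(C)[C:2](=O)[C:1](C)([CH3:8])N` is one molecule, a ketone with an amino group on the carbon next to the carbonyl. Its carbonyl carbon C2 bears a doubly bonded oxygen, an isopropyl group and C1. C1 has four neighbours: C2, the nitrogen of the amino group, a methyl group and a second methyl carbon, C8. C8 bears three hydrogens, and H8 is one of them. C2 and C8 are both bonded to C1 and carry no bond to each other. No atom of the reactant or of either product carries a formal charge. In this one step C1-C2 breaks and C8-H8 breaks, C2-H8 forms, and C1-C8 rises to a double bond. The oxygen on C2 and the nitrogen on C1 stand outside the four reacting atoms. The products are two molecules: the enamine `[CH2:8]=[C:1](C)N`, new in its double bond between C1 and the methylene end C8, and the aldehyde `CC(C)[CH:2]=O`, whose C2 now bears the former H8.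

The two barriers told here count from the minimum at the reactant end of the path; in this class one molecule passes through the saddle point; all at B3LYP-D3(BJ)/def2-SVP, geometries and harmonic frequencies too, as an ideal gas at 298.15 K and 1 atm. To reach a free energy of activation the electronic barrier is corrected for zero-point energy, for thermal enthalpy and, through minus the temperature times its change, for entropy. This step's barrier goes from 79.2 kcal/mol in electronic energy to 77.1 kcal/mol in free energy: by -2.1 kcal/mol. Counted over 270 of the class's steps, the correction has a median of -3.1 kcal/mol; the middle four fifths reach from -6.1 kcal/mol to -2.0 kcal/mol; the step told here lies inside that range. The rule to carry over: electronic barrier less 3.1 kcal/mol gives the barrier in free energy, within 3.0 kcal/mol for at least four in five counted steps. For this step the median correction gives 76.1 kcal/mol, the computed barrier 77.1 kcal/mol: a gap of 1.0 kcal/mol, inside the margin.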